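`COC(=O)O[C:5]1=[CH:6][CH2:3][N:8]=[N:4][CH2:7]1`

The bonds to be broken are C3-N8 and C7-N4, in the reaction `COC(=O)O[C:5]1=[CH:6][CH2:3][N:8]=[N:4][CH2:7]1>>COC(=O)O[C:5]([CH:6]=[CH2:3])=[CH2:7].[N:8]#[N:4]`. The step drawn here, read from left to right, is a retro-Diels-Alder loss of dinitrogen from a 3,6-dihydropyridazine to a diene. The reactant `COC(=O)O[C:5]1=[CH:6][CH2:3][N:8]=[N:4][CH2:7]1` is a six-membered ring of four carbon atoms and two nitrogen atoms. Going round it from the substituted carbon, the atoms run C5, C6, C3, N8, N4, C7, and C7 is bonded back to C5. The ring holds a carbon-carbon double bond between C5 and C6 and a nitrogen-nitrogen double bond between N4 and N8. C3 and C7 are methylene carbons, each held between a nitrogen atom and an alkene carbon: C3 between N8 and C6, C7 between N4 and C5. The products are the diene `[CH2:3]=[CH:6][C:5](=[CH2:7])OC(=O)OC` and dinitrogen `[N:8]#[N:4]`. C3-N8 breaks, and C7-N4 breaks in the same step. In the reactant N8 is bonded to C3 and N4 to C7; in the products neither nitrogen has a carbon neighbour. The two nitrogen atoms leave as one molecule, with a triple bond between N4 and N8 where the ring has a double bond. C3-C6 rises to a double bond. C5-C7 rises to a double bond. C6-C5 drops to a single bond. The carbon chain of the diene thus reads C3, C6, C5, C7, with a double bond at each end and a single bond in the middle. Every one of the six ring bonds changes. C5 bears the one group on the ring other than hydrogen: an oxygen atom links it to the carbonyl carbon of a methyl carbonate group. C6 carries one hydrogen atom and C5 none, while C3 and C7 carry two hydrogen atoms each, and no hydrogen atom changes its carbon. The carbonate group stands on C5, directly next to C7, and C6 separates it from C3. In the diene the carbonate group remains on C5, an inner carbon of the chain, with C3 and C7 as the methylene ends. The group is the same on both sides of the reaction. A bond's progress is the share made of its change in Wiberg bond order from end to end of the path; the energies, electronic, in the gas phase, at B3LYP-D3(BJ)/def2-SVP, count from the minimum at the reactant end of the path. The step has a barrier of 10.1 kcal/mol and a reaction energy of -30.8 kcal/mol. The saddle point in numbers: C3-N8 1.83 Å (bond order 0.59) and C7-N4 1.84 Å (bond order 0.58). There the two breaking bonds have come 39% of their way on the mean; in its class, 274 steps computed alike, the median is 38% and eight of ten lie between 35% and 41%: this step lies inside that span. Cut in two at their median reaction energy, -31.5 kcal/mol, these steps stand so: the more downhill half has its saddle points at a median of 38%, the other half at 39%: within a point of each other: in this class the two halves do not part; this step is of the less downhill half. Over 87 classes computed alike the classes' saddle points lie at a median of 27% in the most downhill third of the classes, by their median reaction energies (-107.9 kcal/mol to -31.5 kcal/mol), of 39% in the middle third and of 51% in the third at the uphill end (-9.5 kcal/mol to +39.7 kcal/mol); this step's class, at -31.5 kcal/mol, stands in the first third; for related steps textbooks know this direction, the more downhill the earlier the saddle point, as the Hammond postulate. A next step of this step's class has 3 points to allow for around the class's median: eight of ten or more of its steps keep within that.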